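Let us put the step on the board: `[CH3:8][OH:4].FC(F)[C:9](c1ccccn1)=[O:3]>>[CH2:8]=[O:4].FC(F)[C@@H:9](c1ccccn1)[OH:3]`. Start with the ketone. C9 carries O3 as its carbonyl oxygen, a difluoromethyl group, and a pyridine ring joined through the ring carbon next to the nitrogen. Now the alcohol. C8 carries O4 and three hydrogens, among them H8, and H4 stands on O4. Two bonds form, H8-C9 and H4-O3, and two break, H8-C8 and O4-H4. C8-O4 rises to a double bond, and C9-O3 drops to a single bond.

As drawn, from left to right, this step is an uncatalysed transfer of two hydrogens from an alcohol to a carbonyl group.

How high is the saddle point that carries these two hydrogens across? And when one of us says "the barrier", which number is meant, since one saddle point can be quoted in several ways, all of them correct? We begin by fixing terms: what follows is electronic energy at ωB97M-V/def2-TZVP on geometries from B3LYP-D3(BJ)/def2-SVP in the gas phase wherever nothing else is named, with each barrier counted from the separated molecules. For this step the calculation finds a barrier of 30.2 kcal/mol in electronic energy above the separated molecules at ωB97M-V/def2-TZVP//B3LYP-D3(BJ)/def2-SVP in the gas phase.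

What about the zero-point energy? Our next entry on the board is a barrier of 27.3 kcal/mol in electronic energy with zero-point energy above the separated molecules at ωB97M-V/def2-TZVP//B3LYP-D3(BJ)/def2-SVP in the gas phase. We can also look at the same kind of shift on the geometry's own footing: going from electronic energy to electronic energy with zero-point energy at B3LYP-D3(BJ)/def2-SVP in the gas phase lowers the barrier, counted from the separated molecules, by 2.9 kcal/mol.

On to the enthalpy. The enthalpy of activation is the difference in enthalpy between the saddle point and the separated molecules, which puts the zero-point energy, the thermal energy of motion and the pressure-volume term beside the electronic energy. We write down a barrier of 26.3 kcal/mol in enthalpy above the separated molecules at ωB97M-V/def2-TZVP//B3LYP-D3(BJ)/def2-SVP in the gas phase. Beside it goes a second entry: going from electronic energy to enthalpy at B3LYP-D3(BJ)/def2-SVP in the gas phase lowers the barrier, counted from the separated molecules, by 3.9 kcal/mol.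

Then free energy. Here the board has a barrier of 38.7 kcal/mol in free energy (harmonic, 1 atm) above the separated molecules at ωB97M-V/def2-TZVP//B3LYP-D3(BJ)/def2-SVP in the gas phase. The matching shift is plain: going from electronic energy to free energy (harmonic, 1 atm) at B3LYP-D3(BJ)/def2-SVP in the gas phase raises the barrier, counted from the separated molecules, by 8.5 kcal/mol.

What happens when the low modes get a different treatment? Our entry becomes a barrier of 39.5 kcal/mol in free energy (low modes after Grimme, 1 atm) above the separated molecules at ωB97M-V/def2-TZVP//B3LYP-D3(BJ)/def2-SVP in the gas phase.

Last among the kinds of energy comes the standard state. One entry is a barrier of 36.9 kcal/mol in free energy (harmonic, 1 M) above the separated molecules at ωB97M-V/def2-TZVP//B3LYP-D3(BJ)/def2-SVP in the gas phase. The other is a barrier of 37.6 kcal/mol in free energy (low modes after Grimme, 1 M) above the separated molecules at ωB97M-V/def2-TZVP//B3LYP-D3(BJ)/def2-SVP in the gas phase.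

Now we hold the structures still and change only the method. Keeping the structures of the saddle point and of the minima on both sides as B3LYP-D3(BJ)/def2-SVP gave them, the barrier in electronic energy above the separated molecules in the gas phase is 21.1 kcal/mol at B3LYP-D3(BJ)/def2-SVP, 27.9 kcal/mol at M06-2X/6-31G(d), 18.7 kcal/mol at PBE0-D3(BJ)/def2-SVP, 23.6 kcal/mol at PBE0-D3(BJ)/def2-TZVP and 30.2 kcal/mol at ωB97M-V/def2-TZVP. We take the comparisons one at a time. To begin with, set against B3LYP-D3(BJ)/def2-SVP, M06-2X/6-31G(d)//B3LYP-D3(BJ)/def2-SVP raises the barrier, counted from the separated molecules, by 6.8 kcal/mol, both in electronic energy in the gas phase. Next, set against B3LYP-D3(BJ)/def2-SVP, PBE0-D3(BJ)/def2-SVP//B3LYP-D3(BJ)/def2-SVP lowers the barrier, counted from the separated molecules, by 2.4 kcal/mol, both in electronic energy in the gas phase. And finally, set against B3LYP-D3(BJ)/def2-SVP, PBE0-D3(BJ)/def2-TZVP//B3LYP-D3(BJ)/def2-SVP raises the barrier, counted from the separated molecules, by 2.5 kcal/mol, both in electronic energy in the gas phase.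

Where does the step lead?

The step shows a reaction energy of 2.0 kcal/mol in electronic energy between the minima at the two ends of the path at B3LYP-D3(BJ)/def2-SVP in the gas phase.

The path ends on a reaction energy of 0.0 kcal/mol in electronic energy between the minima at the two ends of the path at ωB97M-V/def2-TZVP//B3LYP-D3(BJ)/def2-SVP in the gas phase.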